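`C[C:6]1=[C:3](OC(F)(F)F)[CH2:9][C:8](=O)[O:7][CH2:5]1`

Which bonds have to be made, and which broken? Take C9-C8 and C5-O7, and look for them in this drawing: `C[C:6]1=[C:3](OC(F)(F)F)[CH2:9][C:8](=O)[O:7][CH2:5]1>>C[C:6]([C:3](OC(F)(F)F)=[CH2:9])=[CH2:5].O=[C:8]=[O:7]`. As drawn, from left to right, this step is a retro-hetero-Diels-Alder loss of carbon dioxide from a 3,6-dihydro-2-pyranone to a diene. What is the reactant? You are looking at a six-membered ring of O7, C8, C9, C3, C6 and C5, a cyclic ester with C8 as its carbonyl carbon and O7 as its ring oxygen. What sits at the reacting atoms? C3 carries a trifluoromethoxy group, C6 carries a methyl group, and a double bond joins C3 to C6. C9 and C5 are methylene carbons: C9 lies between C3 and C8, and C5 lies between C6 and O7. Now the changes. C9-C8 breaks and C5-O7 breaks, and no new bond joins two atoms that were apart. C8 leaves with both its oxygens as carbon dioxide, and O7-C8 rises to a double bond. In the other product, C9-C3 rises to a double bond, C6-C5 rises to a double bond, and C3-C6 drops to a single bond. That product is the diene, an open chain with C9 and C5 at its ends. A barrier is counted from the reactant at its lowest located minimum; nothing was optimised in a solvent model: the gas-phase geometries are kept, and the energy in such a model is computed on them as they are; the level is B3LYP-D3(BJ)/def2-SVP throughout, and the kind of energy is electronic. For this step a barrier of 39.2 kcal/mol in the gas phase stands beside one of 36.2 kcal/mol in a conductor-like polarizable continuum model of acetonitrile; that makes a shift of -3.0 kcal/mol. Taking the 493 counted steps of the class together, the shifts centre on a median of -2.4 kcal/mol, with eight of ten inside -4.2 kcal/mol to -0.8 kcal/mol; this step, itself counted, lies within that span. Where a further step of this class comes in, the barrier in the gas phase less 2.4 kcal/mol serves as the estimate of the one in the conductor-like model of acetonitrile; that estimate has a margin of 1.8 kcal/mol, the farthest that the span runs from its median; what the margin covers is the shift's spread among the counted steps, not a model's error; the margin of this class is larger than half of its median shift (1.8 kcal/mol against 2.4 kcal/mol): in eight of ten counted steps the barrier shifts the same way, by -4.2 kcal/mol at one end and -0.8 kcal/mol at the other. Carried out on this step, the rule gives 39.2 kcal/mol less 2.4 kcal/mol, that is 36.8 kcal/mol; the barrier computed in the conductor-like model of acetonitrile is 36.2 kcal/mol, a distance of 0.6 kcal/mol, inside the margin; the barrier in the gas phase, left as it is, lies 3.0 kcal/mol from the value computed in the conductor-like model of acetonitrile.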